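Let me start with what the forecaster could see, and what stayed hidden from it. It saw the two drawn structures, `[H]/N=[CH:1]\[CH:6](C)/[C:4](C)=[CH:8]\O` and `[H]/N=C\C(O)/C(C)=C\C`, the list of bonds that change, and the method to be used. It saw no energy, no length and no bond order from any calculation. Keep that in mind as you follow along.

What do the drawings tell you? C1 is the imine carbon. In the reactant it is joined to C6, which bears a methyl group. In the product it is joined to C8, which bears the hydroxyl group. So C6-C1 breaks and C8-C1 forms. C6, C4 and C8 make a chain of three carbons, with C4 in the middle. Add C1 and you have the four reacting atoms, which form a ring of four atoms at the transition state.

How did the forecaster get from there to a barrier? The forecaster reasoned that a shift of a carbon group through so small a ring should be costly as a thermal process. It thought that the hydroxyl group on C8 would push electron density into the three-carbon unit, and that the imine on C1 would pull it. The forecaster pictured a polar transition state, and it expected that polarity to bring the barrier down. The methyl groups on C6 and C4 should, in the forecaster's view, help a little further.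

And the geometry? The forecaster judged the step to have hardly any driving force either way. A transition state in the middle of the path was therefore expected, with both changing bonds stretched beyond a single bond. The forming bond was expected to be the shorter of the two by a touch.

Now to the calculation, and to the geometry before anything else. In the reactant the optimised structure has a C6-C1 distance of 1.52 Å at the reactant end of the path. At the saddle point you find a C6-C1 distance of 2.17 Å at the transition state. For this breaking bond, the forecast of 2.15 Å for C6-C1 is 0.02 Å shorter than the calculated value and counts as a hit. The new bond comes next, with a C8-C1 distance of 2.15 Å. The forecast of 2.10 Å for C8-C1 is 0.05 Å shorter than the calculated value and counts as a hit.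

How far along are the two bonds? A convention is needed here: charges are IAO charges and bond orders are Wiberg bond orders in the IAO basis, at B3LYP-D3(BJ)/def2-SVP. By that measure C8-C1 has covered 26% of the way to its product bond order at the transition state, and C6-C1 has covered 74% of the way to its product bond order. Averaged over both, the two forming and breaking bonds have made 50% of their change in bond order on average. On where the saddle point lies, the blind forecast that the transition state would be central holds: the saddle point is central.

That leaves the height. Note that barriers are counted from the minimum at the reactant end of the path; unless something else is named they are given in electronic energy, in the gas phase, at M06-2X/def2-TZVP//B3LYP-D3(BJ)/def2-SVP. The climb from the reactant comes out as a barrier of 73.1 kcal/mol in electronic energy above the minimum at the reactant end of the path at M06-2X/def2-TZVP//B3LYP-D3(BJ)/def2-SVP in the gas phase. Set against this number, the blind forecast of 39.0 kcal/mol for the barrier in electronic energy above the minimum at the reactant end of the path at M06-2X/def2-TZVP//B3LYP-D3(BJ)/def2-SVP in the gas phase lies 34.1 kcal/mol under the calculated value.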